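`CC(C)C/[CH:8]=[CH:9]/[CH2:1][SiH:6](C)C>>CC(C)C[C@H:8]([CH:9]=[CH2:1])[SiH:6](C)C`

`CO/[CH:8]=[CH:9]/[CH2:1][SiH:6](C)C>>CO[C@@H:8]([CH:9]=[CH2:1])[SiH:6](C)C`

Read from left to right, both reactions drawn here are of one class: each is a 1,3-silyl shift of an allylsilane.

What stays the same in both reactions is the frame that reacts: a chain of three carbons, C1, C9 and C8, with a dimethylsilyl group bonded through Si6 to the methylene carbon C1, and a double bond between C9 and C8. Si6 carries one hydrogen and two methyl groups in each starting molecule. In the isobutyl member and the methoxy member alike, the Si6-C8 bond forms and the Si6-C1 bond breaks; C1-C9 rises to a double bond and C9-C8 drops to a single bond. The one group that is changed stands on C8: an isobutyl group in the isobutyl member, and a methoxy group, attached through its oxygen, in the methoxy member. It sits directly on an atom that gains a bond, C8 being the carbon that receives the silicon, while C1, the carbon that gives it up, lies at the other end of the chain. C9 bears a single hydrogen in both. Each product has a vinyl group, made up of C9 and the methylene end C1, on the saturated carbon C8, which now holds hydrogen, Si6, C9 and the changed group.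

One set of geometries, from the gas phase, serves both media; the kind of energy and the level stay the same throughout: electronic energy, at B3LYP-D3(BJ)/def2-SVP; which barrier is the lower is said only for gaps over 1.0 kcal/mol; the zero of both barriers is the reactant at its lowest located minimum.

The isobutyl member comes to a barrier of 51.3 kcal/mol in the gas phase, the methoxy member to one of 57.5 kcal/mol; the isobutyl member's is the lower by 6.2 kcal/mol.

In a conductor-like polarizable continuum model of toluene, the isobutyl member has a barrier of 51.0 kcal/mol and the methoxy member one of 56.8 kcal/mol; the gap is 5.8 kcal/mol, and the lower barrier is the isobutyl member's.

The barriers move by -0.3 kcal/mol for the isobutyl member and by -0.7 kcal/mol for the methoxy member between the gas phase and the conductor-like model of toluene; taken as the methoxy member's barrier less the isobutyl member's, the gap is +6.2 kcal/mol in the gas phase and +5.8 kcal/mol in the conductor-like model of toluene, a move of 0.4 kcal/mol.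

With 257 pairs of 198 reactions of this class counted, a gap moves by 0.2 kcal/mol in the median where a barrier moves by 0.6 kcal/mol (sizes alone), and by 0.5 kcal/mol or less in eight pairs of ten; where the gap is called in the gas phase, in 166 pairs, the order holds in the conductor-like model of toluene in 162, turns in none and is too close to call in 4; the count takes in this pair too.

Where a further pair of the class comes in, the gap in the conductor-like model of toluene is estimated as the gap in the gas phase, plus or minus 0.5 kcal/mol in eight cases of ten; against a gap's 0.2 kcal/mol, a barrier's own median move is 0.6 kcal/mol: twice as much or more; these numbers are on the change of medium alone, not on how true the continuum model is.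

For this pair the gap's move is 0.4 kcal/mol: within the 0.5 kcal/mol that covers eight cases of ten; the order of the two holds, with the isobutyl member the lower in the gas phase as in the conductor-like model of toluene.

How often such an estimate holds was counted on some computed cases of the class; for further cases it may hold less often.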